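Which groups sit on or next to the reacting atoms? In `C[C:6]#[N+:7][O-:5]` a methyl group sits on C6, and a triple bond joins C6 to N7. N7 bears the formal positive charge, and O5, the terminal atom on N7, bears the formal negative charge. In `C/[N:9]=[CH:3]/CC(F)F` a methyl group sits on N9, and a double bond joins N9 to C3. C3 carries one hydrogen and a methylene group, and that methylene group is joined to a carbon with two fluorines and one hydrogen. The fluorines therefore sit on the second carbon out from C3, and no reacting atom bears one.

What is the whole change as drawn? It is `C[C:6]#[N+:7][O-:5].C/[N:9]=[CH:3]/CC(F)F>>C[C:6]1=[N:7][O:5][C@H:3](CC(F)F)[N:9]1C`.

As drawn, from left to right, this step is a 1,3-dipolar cycloaddition of a nitrile oxide to an imine.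

Which atoms of the two molecules meet? The nitrile oxide offers C6 and O5, the two ends of its chain of three atoms. The imine offers N9 and C3, the two ends of its double bond. C6 binds N9 and O5 binds C3, so two bonds form between the molecules: C6-N9 and O5-C3.

What becomes of the multiple bonds? C6-N7 drops to a double bond. N9-C3 drops to a single bond. No bond breaks as drawn, and the formal charges on N7 and O5 are absent from the product.

What is new in the product? One ring closes through C6, N7, O5, C3 and N9, and the molecule carries no formal charge. C3, with oxygen, nitrogen, hydrogen and the fluorinated side chain on it, is now a stereocentre, drawn with one defined configuration.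

Counted from the separated molecules; in this class two molecules meet at the saddle point; all at B3LYP-D3(BJ)/def2-SVP in the gas phase, the geometries and harmonic frequencies too.

Zero-point energy is what a molecule's vibrations keep at absolute zero; a barrier takes in its change from starting point to saddle point.

A correction of +0.9 kcal/mol leads from 5.4 kcal/mol in electronic energy to 6.3 kcal/mol with zero-point energy.

57 reactions counted for the class: a median correction of +0.8 kcal/mol, four in five between +0.5 kcal/mol and +1.4 kcal/mol.

A margin of 0.6 kcal/mol around the electronic barrier plus 0.8 kcal/mol took in at least four in five of these reactions: keep it for a further reaction.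

5.4 kcal/mol plus 0.8 kcal/mol makes 6.2 kcal/mol; computed: 6.3 kcal/mol; the gap, 0.1 kcal/mol, lies inside the margin.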